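How high is the barrier for this copper step, and what does the metal do on the way there? Here is the step, drawn from start to end: `[Cu:4]<-1(<-[CH:1](C[C@@H](c2ccoc2)Nc2ccc(Cl)cc2)=[CH2:3]1)(<-[C:2]1N(c2c(C)cc(C)cc2C)C=CN1c1c(C)cc(cc1C)C)[B:5]1OC(C)(C(C)(C)O1)C>>[Cu:4]([C@@H:1](C[C@@H](c1cocc1)Nc1ccc(Cl)cc1)[CH2:3][B:5]1OC(C)(C)C(C)(C)O1)<-[C:2]1N(c2c(C)cc(cc2C)C)C=CN1c1c(C)cc(C)cc1C`

The step is the shift of a boryl group from copper to the end carbon of a bound alkene. At the start, Cu4 holds the alkene C1-C3 side-on, a pinacol boryl group through B5, and C2 of its other ligand. The ligands on Cu4 at the start include a dimesityl imidazolylidene carbene. C3 is the bare methylene end of the alkene, while C1 carries a chain. One methylene along that chain stands a carbon bearing a furyl ring and a para-chloroanilino group, and that stereocentre stays as drawn at both ends of the step. The amine nitrogen and the furan oxygen stay off the metal in both drawings. As the drawing has it, C3-B5 forms while Cu4-B5 and Cu4-C3 break. In the end drawing, Cu4 sits on C1 alone among the alkene carbons, and B5 sits on C3, still inside its five-membered ring with two oxygens. The direction of addition was fixed by the drawing and not found by the calculation, and the direction with Cu4 on C3 is not part of this account.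

The drawing leaves several things open. Which spin state applies, and what of the rest of the molecule? The complex was taken as a singlet throughout. No other reactive group of the molecule was tried. The source of both energies and geometries is OrbMol v2 (a neural network potential); OrbMol v2 approximates ωB97M-V/def2-TZVPD, and a small network taught at that level on like steps corrected both geometries and energies.

Where do the breaking bonds stand along the path? Cu4-B5 is 2.04 Å in the reactant form and 2.08 Å at the saddle point. Cu4-C3 is 2.02 Å in the reactant form, 1.99 Å at the saddle point and 2.98 Å in the product form. And the new bond? No length is given for C3-B5 in the transition state, where the method is less sure. C3-B5 is 1.56 Å in the product form.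

Does Cu4 keep C1, and what becomes of the alkene bond? Cu4-C1 goes from 2.08 Å through 2.01 Å in the transition structure to 1.96 Å. C1-C3 is 1.39 Å in the reactant form, 1.48 Å at the saddle point and 1.56 Å in the product form. What does the carbene do meanwhile? Cu4-C2 is 1.96 Å in the reactant form, 1.89 Å at the saddle and 1.93 Å in the product form.

Now the energies. The measure is gas-phase electronic energy, from the starting form. This step has an activation barrier of 11.8 kcal/mol. The path began from one starting conformer. The second minimum sits 24.3 kcal/mol below the first. The profile gives 36.1 kcal/mol for the reverse step. The electronic energies hold no zero-point energy.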